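Which groups sit on or next to the reacting atoms of `[CH:7]#[N+:1][CH2-:4].C/[N:9]=[CH:6]/CCC#N>>C[N:9]1[CH2:4][N:1]=[CH:7][C@@H:6]1CCC#N`?

The step drawn here, read from left to right, is a 1,3-dipolar cycloaddition of a nitrile ylide to an imine.

In the nitrile ylide, C7 is a terminal carbon with one hydrogen. N1 is the central atom and carries the formal positive charge, and C4 is a methylene end with the formal negative charge. In the imine, N9 bears a methyl group, and C6 bears one hydrogen and a two-carbon chain that ends in a cyano group.

Which bonds must change between these atoms? C7-C6 forms, joining the terminal carbon of the ylide to the imine carbon. C4-N9 forms, joining the methylene end to the imine nitrogen. C6-N9 drops to a single bond.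

What is new in the product? It has a five-membered ring of N9, C4, N1, C7 and C6, and it carries no formal charge. The one double bond of the ring runs from N1 to C7, and C6 is a stereocentre.

The geometries come from B3LYP-D3(BJ)/def2-SVP; the barriers, electronic energies in the gas phase, count from the separated molecules.

Between M06-2X/def2-TZVP and ωB97M-V/def2-TZVP this step's barrier moves by -0.5 kcal/mol: from 7.1 kcal/mol to 6.6 kcal/mol. In its class 31 steps are computed alike, median move -0.4 kcal/mol; the middle eight tenths reach from -0.6 kcal/mol to -0.1 kcal/mol: this step lies inside that span. An estimate for a next step of the class computed alike: its barrier at M06-2X/def2-TZVP and the class's median on top, 0.3 kcal/mol either way, for the barrier at ωB97M-V/def2-TZVP; eight of ten or more of the counted steps bear that out. If nothing is added, this step's barrier at M06-2X/def2-TZVP is 0.5 kcal/mol off the one at ωB97M-V/def2-TZVP; after the median is added the sum, 6.7 kcal/mol, stands 0.1 kcal/mol away, within the allowance. This step is one of the 31 steps counted.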